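`C1CC([C:2](C2CCC2)([C:7]#[N:5])[SiH3:9])C1`

In the reactant, C2 bears two cyclobutyl groups, a silyl group through Si9, and a cyano group whose carbon C7 is triply bonded to the nitrogen N5. The silicon therefore sits on the carbon next to the nitrile carbon, and the nitrogen stands at the far end of the cyano group. The reaction as drawn is `C1CC([C:2](C2CCC2)([C:7]#[N:5])[SiH3:9])C1>>C1CC([C:2](C2CCC2)=[C:7]=[N:5][SiH3:9])C1`. The step drawn here, read from left to right, is a 1,3 shift of silicon from carbon to nitrogen in alpha-silyl nitriles. Across the arrow, Si9-C2 breaks and Si9-N5 forms, while C2-C7 rises to a double bond and C7-N5 goes from triple to double as drawn.

The forecaster pictured silicon bridged between C2 and N5 at the saddle point. It reasoned that silicon would have to stretch its bond to carbon before the nitrogen lone pair could engage it. It thought that silicon would bridge readily, so the climb should stay beneath that of carbon-to-carbon shifts. For the overall energy, the forecaster expected the planar C2 of the product to spread the two cyclobutyl groups apart. It reasoned that the new silicon-nitrogen bond would be stronger than the silicon-carbon bond it replaces. It judged that the cumulated system would cost some stability against the triple bond. It concluded that the step would run downhill.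

The level is ωB97M-V/def2-TZVP//B3LYP-D3(BJ)/def2-SVP in the gas phase, the energies are given in electronic energy and a barrier is counted from the reactant at its lowest located minimum, unless something else is named. The climb to the saddle point comes out as a barrier of 52.8 kcal/mol at ωB97M-V/def2-TZVP//B3LYP-D3(BJ)/def2-SVP in the gas phase, in electronic energy, above the reactant at its lowest located minimum. The blind forecast of 28.0 kcal/mol for the barrier in electronic energy above the reactant at its lowest located minimum at ωB97M-V/def2-TZVP//B3LYP-D3(BJ)/def2-SVP in the gas phase came out 24.8 kcal/mol too low.

The same saddle point can be quoted in other kinds of energy. With the vibrational ground state included, the calculation places a barrier of 51.7 kcal/mol at ωB97M-V/def2-TZVP//B3LYP-D3(BJ)/def2-SVP in the gas phase, in electronic energy with zero-point energy, above the reactant at its lowest located minimum. The enthalpy entry is a barrier of 51.5 kcal/mol at ωB97M-V/def2-TZVP//B3LYP-D3(BJ)/def2-SVP in the gas phase, in enthalpy, above the reactant at its lowest located minimum. The free energy of activation is the Gibbs free energy difference between the saddle point and the reactant, the quantity that enters the rate constant of a step. Here the calculation arrives at a barrier of 51.3 kcal/mol at ωB97M-V/def2-TZVP//B3LYP-D3(BJ)/def2-SVP in the gas phase, in free energy (harmonic, 1 atm), above the reactant at its lowest located minimum. The change of standard state leaves a barrier of 51.3 kcal/mol at ωB97M-V/def2-TZVP//B3LYP-D3(BJ)/def2-SVP in the gas phase, in free energy (harmonic, 1 M), above the reactant at its lowest located minimum. The treatment of the low modes enters with a barrier of 51.7 kcal/mol at ωB97M-V/def2-TZVP//B3LYP-D3(BJ)/def2-SVP in the gas phase, in free energy (low modes after Grimme, 1 atm), above the reactant at its lowest located minimum. Both changes at once give a barrier of 51.7 kcal/mol at ωB97M-V/def2-TZVP//B3LYP-D3(BJ)/def2-SVP in the gas phase, in free energy (low modes after Grimme, 1 M), above the reactant at its lowest located minimum.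

The count can also start from the end of the path itself, and from there the calculation places a barrier of 50.9 kcal/mol at ωB97M-V/def2-TZVP//B3LYP-D3(BJ)/def2-SVP in the gas phase, in electronic energy, above the minimum at the reactant end of the path.

The path ends with a 9.3 kcal/mol reaction energy at ωB97M-V/def2-TZVP//B3LYP-D3(BJ)/def2-SVP in the gas phase, in electronic energy, between the minima at the two ends of the path. The step carries an 11.2 kcal/mol reaction energy at ωB97M-V/def2-TZVP//B3LYP-D3(BJ)/def2-SVP in the gas phase, in electronic energy, between the reactant and the product, each at its lowest located minimum. The geometry level shows a 6.6 kcal/mol reaction energy at B3LYP-D3(BJ)/def2-SVP in the gas phase, in electronic energy, between the minima at the two ends of the path. The blind forecast of -6.0 kcal/mol for the reaction energy in electronic energy between the reactant and the product, each at its lowest located minimum at ωB97M-V/def2-TZVP//B3LYP-D3(BJ)/def2-SVP in the gas phase came out 17.2 kcal/mol too low.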